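What could the forecaster see? The structures, the bonds that change, the level, the medium and what was being asked; no number from the calculation. Three things were asked of it: the height of the barrier, the lengths of the two forming bonds and the look of the transition state.

The reaction as drawn: `[CH:2]#[N+:1][CH2-:7].N#Cc1cccc([C:3]#[CH:5])c1>>N#Cc1cccc([C:3]2=[CH:5][CH:2]=[N:1][CH2:7]2)c1`. As drawn, from left to right, this step is a 1,3-dipolar cycloaddition of a nitrile ylide to an alkyne. Partner A is `[CH:2]#[N+:1][CH2-:7]`, which bears N1, C2 and C7, and partner B is `[CH:5]#[C:3]c1cccc(C#N)c1`, which bears C3 and C5.

Reading the drawing, for my own later use. In partner A, N1 sits in the middle, with C2 triply bonded to it on one side and the methylene end C7 singly bonded on the other. N1 bears the formal plus charge and C7 the formal minus charge. In partner B, C3 and C5 are joined by a triple bond. C5 is the terminal carbon and holds a hydrogen, while C3 holds the aryl ring, where the cyano group stands meta to the alkyne. Two bonds form, C2-C5 and C7-C3, so each end of partner A meets one alkyne carbon. Nothing is drawn as breaking. The product, `N#Cc1cccc([C:3]2=[CH:5][CH:2]=[N:1][CH2:7]2)c1`, holds a five-membered ring. In it, C2 is doubly bonded to N1 and C3 is doubly bonded to C5.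

From these structures the forecaster reasoned that the dipole was very electron-rich and high-lying. Donation from it into the alkyne should drive the addition. The cyano group should make the alkyne more electron-poor and lower the barrier further. With so reactive a dipole and a strongly exothermic step, the barrier should be small and the transition state early. Both forming bonds should still be long there. The forecaster argued that C7 was the most nucleophilic point of the dipole, which is probably mistaken, as in this nitrile ylide that point is usually placed at C2. On the forecaster's premise, the bond from C7 to C3 should be the more advanced one despite the aryl group on C3. The forecaster thought that C2 would lag and that C2-C5 would be the longer bond. The aryl ring was thought to pull electrophilic character toward C5. That pull should keep the two distances fairly close.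

Now the calculation. A saddle point joins the two sides, with a single imaginary frequency of 390i cm-1. Along the path the bonds change in one stage. Convention for everything below: barriers are counted from the separated molecules; unless something else is named they are given in enthalpy, in the gas phase, at ωB97M-V/def2-TZVP//B3LYP-D3(BJ)/def2-SVP.

What does it cost to distort the partners, and what comes back? The 8.9 kcal/mol of electronic energy to distort partner A, the 6.0 kcal/mol of electronic energy to distort partner B and the electronic interaction energy of -10.3 kcal/mol between them add up to the barrier of 4.6 kcal/mol in electronic energy above the separated molecules at B3LYP-D3(BJ)/def2-SVP in the gas phase. Next, continuum solvent. Going from the gas phase to the SMD (solvation model based on density) continuum model of acetonitrile at B3LYP-D3(BJ)/def2-SVP, in electronic energy, raises the barrier, counted from the separated molecules, by 1.6 kcal/mol. Going from the gas phase to the SMD (solvation model based on density) continuum model of toluene at B3LYP-D3(BJ)/def2-SVP, in electronic energy, moves the barrier, counted from the separated molecules, by 0.8 kcal/mol, which counts as about the same.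

Now the barrier in full, method by method. With the saddle point and the minima on both sides kept as optimised at B3LYP-D3(BJ)/def2-SVP, the barrier in enthalpy above the separated molecules in the gas phase comes to 5.2 kcal/mol at B3LYP-D3(BJ)/def2-SVP, 3.9 kcal/mol at B3LYP-D3(BJ)/6-31G(d), 8.4 kcal/mol at M06-2X/def2-TZVP, 5.1 kcal/mol at PBE0-D3(BJ)/def2-TZVP and 8.3 kcal/mol at ωB97M-V/def2-TZVP. The blind forecast of 6.5 kcal/mol for the barrier in enthalpy above the separated molecules at ωB97M-V/def2-TZVP//B3LYP-D3(BJ)/def2-SVP in the gas phase was 1.8 kcal/mol too low, which counts as a hit. For the whole step, the calculation gives a reaction energy of -91.2 kcal/mol in enthalpy between the separate, relaxed molecules of the two sides at ωB97M-V/def2-TZVP//B3LYP-D3(BJ)/def2-SVP in the gas phase.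

Next come electrons and bonds, and a note on terms: bond orders are Wiberg bond orders in the IAO basis and charges are IAO charges, at B3LYP-D3(BJ)/def2-SVP. Among the frontier orbitals of the separated molecules, the calculation places the HOMO of partner A at -5.8 eV at B3LYP-D3(BJ)/def2-SVP and the LUMO of partner B at -1.9 eV at B3LYP-D3(BJ)/def2-SVP. The gap from the HOMO of partner B to the LUMO of partner A at B3LYP-D3(BJ)/def2-SVP, 6.7 eV, is larger than the gap from the HOMO of partner A to the LUMO of partner B at B3LYP-D3(BJ)/def2-SVP, 3.8 eV. Where does charge sit at the top? Between the partners, partner A has given up 0.16 e of charge at the transition state, and partner B has taken up 0.16 e of charge at the transition state. Atom by atom, C2 carries a charge of -0.22 e on C2 at the reactant end of the path and a charge of -0.10 e on C2 at the transition state. C7 carries a charge of -0.26 e on C7 at the reactant end of the path and a charge of -0.22 e on C7 at the transition state.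

How long are the forming bonds at the top? The optimised structure has C2-C5 at 2.31 Å. The forecast of 2.42 Å for C2-C5 was 0.11 Å too long, which counts as a hit. The other forming bond appears in the calculation as C7-C3 at 2.61 Å. The forecast of 2.30 Å for C7-C3 was 0.31 Å too short. The guess that C7-C3 would lead and C2-C5 would be the longer bond did not hold. C2-C5 makes up 66% of the stretching of the two forming bonds in the imaginary mode, and C7-C3 makes up 34% of the stretching of the two forming bonds in the imaginary mode. For scale, the ring closes with C2-C5 at 1.47 Å at the product end of the path and C7-C3 at 1.51 Å.

Bond orders give the same bonds in another measure. The saddle point has a C2-C5 bond order of 0.26 at the transition state and a C7-C3 bond order of 0.16. Of the bonds already present in the partners, the calculation has a C5-C3 bond order of 2.57 and an N1-C7 bond order of 1.51.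

How far along the path does the saddle point sit? C2-C5 has covered 22% of the way to its product bond order, and C7-C3 has covered 16% of the way to its product bond order. The two forming bonds have made 19% of their change in bond order on average. The blind forecast that the transition state would be early holds: the saddle point is early.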